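The bonds to be broken in `O=[N+]([O-])c1ccc([C:7]2=[CH:6][C@H:5]3O[C@@H:4]2[CH:3]=[CH:2]3)cc1>>O=[N+]([O-])c1ccc(-[c:7]2[cH:6][cH:5]o[cH:4]2)cc1.[CH:2]#[CH:3]` are C5-C2 and C4-C3, and no bond forms between atoms that are unbonded in the reactant. As drawn, from left to right, this step is a retro-Diels-Alder loss of an alkyne from a 7-oxanorbornadiene to a furan.

The reactant `O=[N+]([O-])c1ccc([C:7]2=[CH:6][C@@H:5]3[CH:2]=[CH:3][C@H:4]2O3)cc1` is a bicycle built on the bridgeheads C4 and C5, each of which bears one hydrogen. Three bridges link these two atoms. The first is a single oxygen atom. The second consists of C3 and C2, which carry one hydrogen each and share a double bond. The third consists of C7 and C6, which share the other double bond. C6 bears a hydrogen, and C7 bears a phenyl ring with a nitro group para to C7. Three rings arise from these bridges: two five-membered rings that each contain the oxygen atom, and one six-membered ring of carbon atoms alone.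

Both bonds that break join a bridgehead to the bridge that has no aryl group, and C2 and C3 depart as one unit, each keeping its hydrogen. In that unit, acetylene `[CH:2]#[CH:3]`, C3-C2 rises to a triple bond. In the remaining skeleton, C5-C6 and C7-C4 each rise to a double bond, and C6-C7 drops to a single bond. What is new in `O=[N+]([O-])c1ccc(-[c:7]2[cH:6][cH:5]o[cH:4]2)cc1` is the furan ring, closed by the oxygen atom between C4 and C5, with its two double bonds. C7 now bears the aryl group as a ring substituent of the furan, and C4, C5 and C6 each bear one hydrogen.

Electronic energies in the gas phase, barriers from the reactant at its lowest located minimum; both levels on geometries from B3LYP-D3(BJ)/def2-SVP. The barrier of this step: 37.9 kcal/mol at M06-2X/def2-TZVP; 41.5 kcal/mol at ωB97M-V/def2-TZVP; the move, +3.6 kcal/mol. The 193 steps of its class computed alike show +3.8 kcal/mol in the median for that change, eight of ten between +3.3 kcal/mol and +4.4 kcal/mol: this step lies inside that span. Add the class's median to a barrier at M06-2X/def2-TZVP: in eight of ten or more of these steps the sum lay within 0.6 kcal/mol of the barrier at ωB97M-V/def2-TZVP; on a next step of the class allow for as much. On this step itself 37.9 kcal/mol with the median added gives 41.7 kcal/mol, 0.2 kcal/mol from the 41.5 kcal/mol at ωB97M-V/def2-TZVP: within that allowance; with nothing added the two barriers lie 3.6 kcal/mol apart; this step is itself among the 193 steps counted.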